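`Br[C:2]#[N+:1][O-:6].N#CC/[N:9]=[CH:3]/c1ccccc1`

What changes, atom by atom, when this nitrile oxide meets this imine?

The ring of atoms in which the bonds change holds five atoms, C2, N1, O6, C3 and N9, and you can follow each of them by its label in the reaction as drawn: `Br[C:2]#[N+:1][O-:6].N#CC/[N:9]=[CH:3]/c1ccccc1>>N#CC[N:9]1[C:2](Br)=[N:1][O:6][C@H:3]1c1ccccc1`. As drawn, from left to right, this step is a 1,3-dipolar cycloaddition of a nitrile oxide to an imine.

Start on the left with `[O-:6][N+:1]#[C:2]Br`, the nitrile oxide. It is a short chain: C2 carries bromine, a triple bond joins C2 to N1, and O6 hangs on N1. N1 bears a formal positive charge and O6 a formal negative one. Its partner is the imine `N#CC/[N:9]=[CH:3]/c1ccccc1`, with a double bond between N9 and C3. N9 carries a cyanomethyl group, a methylene joined to a cyano group, while C3 carries a phenyl group and one hydrogen. The drawing places those two groups on opposite sides of the double bond.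

On the right stands one molecule, `N#CC[N:9]1[C:2](Br)=[N:1][O:6][C@H:3]1c1ccccc1`. Two bonds are new there. C2-N9 forms, joining the imine nitrogen to the carbon with the bromine, and O6-C3 forms, joining the oxygen of the nitrile oxide to the carbon with the phenyl group. No atom leaves either molecule. N9-C3 drops to a single bond, and C2-N1, triple on the left, is drawn double on the right. The two formal charges on N1 and O6 are gone from the drawing. C3 is now a stereocentre, and the drawing gives it one configuration.

The geometries, the harmonic frequencies and the energies all come from one level, B3LYP-D3(BJ)/def2-SVP in the gas phase; each reaction energy is the difference between the separate, relaxed molecules of the two sides: what the product side has, less what the reactant side has; in this class two molecules become one. The electronic reaction energy of this step, -41.1 kcal/mol, becomes -37.8 kcal/mol with zero-point energy: the correction amounts to +3.3 kcal/mol. Joining two molecules into one turns part of their free motion into vibrations; each vibration holds zero-point energy even at absolute zero, and the product side carries more of that energy. Over all 22,029 computed steps in which two molecules become one, whatever their class, none larger than 28 non-hydrogen atoms, around a median of +4.5 kcal/mol, four in five of the corrections lie from +3.4 kcal/mol to +5.6 kcal/mol; for a step whose class is not counted, that gives: electronic reaction energy plus 4.5 kcal/mol, margin 1.1 kcal/mol. That margin comes from the classes counted, most of them cycloadditions, and holds less often outside them. The 74 steps counted for this class have their median correction at +4.1 kcal/mol, and four in five of the corrections lie between +3.5 kcal/mol and +5.0 kcal/mol; this step's own correction lies under that range. On a further step of the class the estimate of the reaction energy with zero-point energy is its electronic reaction energy plus 4.1 kcal/mol, give or take 0.9 kcal/mol (how far that range reaches from its median); such a margin covers the correction alone and says nothing of how accurate either reaction energy is. On this step, by the count of molecules alone, -41.1 kcal/mol plus 4.5 kcal/mol gives -36.6 kcal/mol, 1.2 kcal/mol from the computed -37.8 kcal/mol: outside the count's margin of 1.1 kcal/mol. With the class's median instead, -41.1 kcal/mol plus 4.1 kcal/mol makes -37.0 kcal/mol, 0.8 kcal/mol away from the computed -37.8 kcal/mol, inside the class's margin of 0.9 kcal/mol; the nearer estimate is the class's; a step beyond the end of the class's range that lies nearer the median can still lie inside the class's margin, which is that range's longer side.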